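`C[BH-:3](C)[O+:6]=[C:1](C1CC1)C1CC1`

The bonds H3-C1 and B3-H3 are the ones to be made and broken in `C[BH-:3](C)[O+:6]=[C:1](C1CC1)C1CC1>>C[B:3](C)[O:6][CH:1](C1CC1)C1CC1`. As drawn, from left to right, this step is a hydride shift from boron to carbon in the Lewis adduct of a borane and a carbonyl compound.

On the left stands a single molecule, the adduct of dimethylborane and dicyclopropyl ketone. B3 carries two methyl groups and H3 and is bonded to O6, which gives it four neighbours and a formal negative charge. O6 bears a formal positive charge and is joined to C1 by a double bond. C1 has three neighbours: O6 and one carbon from each of two cyclopropyl groups, both of them three-membered rings. On the right stands one neutral molecule, a borinic ester. In it, H3 has left B3 and is bonded to C1, and C1-O6 drops to a single bond. C1 now has four neighbours: O6, the former H3 and the two ring carbons. B3 has three neighbours, its two methyl groups and O6, and carries no formal charge. O6 carries none either, and it links B3 to C1 as the oxygen of the ester.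

All energies are electronic energies in the gas phase; the geometries come from B3LYP-D3(BJ)/def2-SVP and stay the same at both levels; by reaction energy is meant the difference between the reactant and the product, each at its lowest located minimum. This step's reaction energy is -36.2 kcal/mol at M06-2X/def2-TZVP and -34.9 kcal/mol at ωB97M-V/def2-TZVP, a shift of +1.3 kcal/mol. Within the class, over 253 counted steps, shifts run from +1.8 kcal/mol to +2.6 kcal/mol in eight cases of ten, with a median of +2.2 kcal/mol; this step, one of those counted, lies under that span. For a further step of this class, add 2.2 kcal/mol to the value at M06-2X/def2-TZVP, and the result estimates that step's reaction energy at ωB97M-V/def2-TZVP; 0.4 kcal/mol is the margin, as far as that span reaches from the median; the margin is on the shift between the two levels alone, not on how accurate either level is. Applied to this step, the rule turns -36.2 kcal/mol into -34.0 kcal/mol (plus 2.2 kcal/mol); at ωB97M-V/def2-TZVP the calculation gives -34.9 kcal/mol; the two values lie 0.9 kcal/mol apart, outside the margin.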